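I start with the drawing: `[O-][N+:2]([O-])=[C:1]1CCCC1.C1CC1[CH:9]=[O:4]>>O=[N+:2]([O-])[C:1]1([C@H:9](C2CC2)[O-:4])CCCC1`. One molecule has a five-membered carbon ring. C1 is a member of that ring, and it carries N2 through a double bond. N2 has a formal positive charge and bears two oxygens, each with a formal negative charge. The other molecule has a three-membered carbon ring. That ring is attached to C9, and C9 also bears one hydrogen and carries O4 through a double bond.

The step drawn here, read from left to right, is an addition of a nitronate to an aldehyde, the carbon-carbon step of the Henry reaction.

Now I read the bonds. C1-C9 forms. C1-N2 drops to a single bond. The bond from N2 to one of its oxygens rises to a double bond. C9-O4 drops to a single bond. On the right, C1 is bonded to two ring carbons, N2 and C9, and O4 has a formal negative charge.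

Now my questions. How high is the barrier at this saddle point? From which starting point do I count it? How far does the number move when the level changes on the same structures? Where does the step lead?

I fix the convention now: unless the sentence names something else, read every energy as electronic energy at ωB97M-V/def2-TZVP on geometries from B3LYP-D3(BJ)/ma-def2-SVP (with p functions on hydrogen) in a conductor-like polarizable continuum model of dimethyl sulfoxide and every barrier as measured from the separated molecules; the geometries were optimised in that medium too. The calculation gives this saddle point a 4.4 kcal/mol barrier above the separated molecules, in electronic energy at ωB97M-V/def2-TZVP//B3LYP-D3(BJ)/ma-def2-SVP (with p functions on hydrogen) in a conductor-like polarizable continuum model of dimethyl sulfoxide.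

I move my zero to the reactant end of the path. In the calculation the same saddle point then has a 10.1 kcal/mol barrier above the complex of the two partners, in electronic energy at ωB97M-V/def2-TZVP//B3LYP-D3(BJ)/ma-def2-SVP (with p functions on hydrogen) in a conductor-like polarizable continuum model of dimethyl sulfoxide. I put the same two zeros side by side at the level of the geometries. Counted from the complex of the two partners the barrier in electronic energy at B3LYP-D3(BJ)/ma-def2-SVP (with p functions on hydrogen) in a conductor-like polarizable continuum model of dimethyl sulfoxide is 4.8 kcal/mol higher than counted from the separated molecules. Keep basis-set superposition in mind: with a double-zeta basis, partners that sit close use each other's basis functions, so the complex and the saddle point both come out a few kcal/mol too low relative to the separated molecules.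

Now I hold the structures still and change only the method. One set of structures, the saddle point and the minima on both sides as optimised at B3LYP-D3(BJ)/ma-def2-SVP (with p functions on hydrogen), gives a barrier in electronic energy above the separated molecules in a conductor-like polarizable continuum model of dimethyl sulfoxide of 5.7 kcal/mol at B3LYP-D3(BJ)/ma-def2-SVP (with p functions on hydrogen), 5.5 kcal/mol at M06-2X/def2-TZVP, 2.3 kcal/mol at PBE0-D3(BJ)/def2-TZVP and 4.4 kcal/mol at ωB97M-V/def2-TZVP.

My final question is where the step leads. The step carries a reaction energy of 5.8 kcal/mol between the minima at the two ends of the path, in electronic energy at ωB97M-V/def2-TZVP//B3LYP-D3(BJ)/ma-def2-SVP (with p functions on hydrogen) in a conductor-like polarizable continuum model of dimethyl sulfoxide. The path shows a reaction energy of 9.5 kcal/mol between the minima at the two ends of the path, in electronic energy at B3LYP-D3(BJ)/ma-def2-SVP (with p functions on hydrogen) in a conductor-like polarizable continuum model of dimethyl sulfoxide.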